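`CC[N:3]=[N+:4]=[N-:6].N#C[C:1](C#N)=[CH2:5]>>CC[N:3]1[N:4]=[N:6][CH2:5][C:1]1(C#N)C#N`

`CC(C)(C)[N:3]=[N+:4]=[N-:6].N#C[C:1](C#N)=[CH2:5]>>CC(C)(C)[N:3]1[N:4]=[N:6][CH2:5][C:1]1(C#N)C#N`

The pair shown is made of two reactions of a single class: each time, from left to right as drawn, a 1,3-dipolar cycloaddition of an azide to an alkene.

Both reactions have the same alkene on the left-hand side: C1 carries two cyano groups and is double-bonded to the methylene carbon C5. Its partner there is an open-chain azide, the nitrogen chain N3, N4, N6, with a formal positive charge on N4 and a formal negative charge on N6. The right-hand side of each reaction holds one molecule, a five-membered ring of N3, N4, N6, C5 and C1 that carries no formal charges. The ring has two bonds that the left-hand side lacks: N3-C1 forms and N6-C5 forms. No connection between two atoms is lost outright: N3-N4 drops to a single bond, and C1-C5 drops to a single bond. The one group that is changed is the alkyl group on N3: an ethyl group in the ethyl member, a tert-butyl group in the tert-butyl member. On each side this group is bonded through a carbon directly to N3, an atom whose bonds change. On the right-hand side, N3 is a ring atom bonded to N4 and C1.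

Structures are not part of the comparison: reactants and products are those optimised at B3LYP-D3(BJ)/def2-SVP for both levels; reaction energies are ranked with their signs, the more negative being the lower, and not ranked at 1.0 kcal/mol or less apart; only the level changes; the reaction energies stay electronic and in the gas phase; both reaction energies are defined alike: the difference between the separate, relaxed molecules of the two sides, with the left-hand side subtracted.

At B3LYP/def2-SVP, -12.1 kcal/mol is computed as the reaction energy of the ethyl member, -8.5 kcal/mol as that of the tert-butyl member; the ethyl member's reaction energy is the lower of the two, by 3.6 kcal/mol.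

The ethyl member has a reaction energy of -19.7 kcal/mol at B3LYP-D3(BJ)/def2-SVP, the tert-butyl member one of -17.8 kcal/mol: the ethyl member is lower in reaction energy by 1.9 kcal/mol.

Run the tert-butyl member's reaction forwards and the ethyl member's backwards, on paper: the energy of that exchange is the tert-butyl member's reaction energy less the ethyl member's.

From B3LYP/def2-SVP to B3LYP-D3(BJ)/def2-SVP, -7.6 kcal/mol is the shift of the ethyl member's reaction energy and -9.3 kcal/mol that of the tert-butyl member's; the difference reads +3.6 kcal/mol at B3LYP/def2-SVP and +1.9 kcal/mol at B3LYP-D3(BJ)/def2-SVP and so changes by 1.7 kcal/mol.

Within the class (837 counted pairs from 758 reactions), the median shift of a reaction energy is 7.1 kcal/mol in size, the median change of a difference 0.6 kcal/mol; eight in ten differences change by 1.2 kcal/mol or less; of 578 pairs with a lower member at B3LYP/def2-SVP, that member is still the lower at B3LYP-D3(BJ)/def2-SVP in 501, the other one in none, and the call is too close in 77; the pairs counted for the class include this pair.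

For one more pair from the class, the difference at B3LYP/def2-SVP serves as the estimate at B3LYP-D3(BJ)/def2-SVP, to within 1.2 kcal/mol eight times out of ten; the ranking is kept in 501 of 578 ranked pairs; one reaction energy alone shifts by 7.1 kcal/mol in the median, at least double the 0.6 kcal/mol of a difference; what is measured is the change of level, not the error of either level.

This pair: a change of 1.7 kcal/mol in the difference, outside the 1.2 kcal/mol that covers eight pairs in ten; the ethyl member stays the lower member, at B3LYP/def2-SVP and at B3LYP-D3(BJ)/def2-SVP.

How often such an estimate holds was counted on some computed cases of the class; for further cases it may hold less often.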